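In `CN(C)C(=O)C[C:9](C)([CH3:8])[Se@:5](C)=[O:6]>>CN(C)C(=O)C[C:9](C)=[CH2:8].C[Se:5][OH:6]` you have three bonds to account for: H8-O6 forms, while H8-C8 and C9-Se5 break. As drawn, from left to right, this step is a selenoxide syn elimination. What do you start from? A single molecule, `CN(C)C(=O)C[C:9](C)([CH3:8])[Se@:5](C)=[O:6]`. Its selenium, Se5, has three partners: a methyl group, O6 through a double bond, and C9. The drawing also gives Se5 a defined stereo mark. Now look at C9, which has four partners: Se5, C8, a second methyl group, and a methylene that leads to the carbonyl carbon of a dimethylamide group. C8 is itself a methyl carbon as drawn, and H8 is one of its three hydrogens. What do you end with? Two separate molecules. The carbon fragment is `[CH2:8]=[C:9](C)CC(=O)N(C)C`, an alkene that carries the dimethylamide group: C8-C9 rises to a double bond, and C8 ends as a methylene end. The selenium fragment is `C[Se:5][OH:6]`. Where has H8 gone? It passes from C8 to O6, which makes O6 a hydroxyl oxygen on Se5. The selenium-oxygen bond is drawn double on the left and single on the right, and Se5 now has two partners, its methyl group and O6.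
The energies are electronic, in the gas phase; the geometries come from B3LYP-D3(BJ)/def2-SVP and stay the same at both levels; a reaction energy is the difference between the separate, relaxed molecules of the two sides. This step's reaction energy reads 3.2 kcal/mol at M06-2X/def2-TZVP and 4.2 kcal/mol at ωB97M-V/def2-TZVP; the shift is +1.0 kcal/mol. In this class, with 151 steps counted, shifts run from +0.6 kcal/mol to +1.5 kcal/mol in eight cases of ten, with a median of +1.0 kcal/mol; this step, one of those counted, lies inside that span. With a further step of this class in hand, the class's rule gives that step's reaction energy at ωB97M-V/def2-TZVP as the one at M06-2X/def2-TZVP plus 1.0 kcal/mol; 0.5 kcal/mol is the margin, as far as that span reaches from the median; that margin is on the change of level alone. On this step 3.2 kcal/mol plus 1.0 kcal/mol gives 4.2 kcal/mol, which is the value computed at ωB97M-V/def2-TZVP to the tenth; if the 1.0 kcal/mol is left out, the gap comes to 1.0 kcal/mol.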